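Here are the bonds you have to make and break, in the reaction as drawn: `C/[CH:1]=[S+:6]/[O-:5].C=CC(=O)[CH:3]=[CH2:2]>>C=CC(=O)[C@H:3]1[C@H:1](C)[S:6][O:5][CH2:2]1`. Which bonds have to be made? Two of them, C1-C3 and O5-C2. Which have to be broken? None outright: C1-S6 drops to a single bond, and C3-C2 drops to a single bond. The step drawn here, read from left to right, is a 1,3-dipolar cycloaddition of a sulfine (a thiocarbonyl oxide) to an alkene.

What stays as it is? The methyl group stays on C1, and C3 keeps its carbonyl group, which still carries the second vinyl group. The product holds a ring of five atoms: C1, S6, O5, C2 and C3.

Where does the geometry come from? The saddle point and the minima on both sides were optimised at B3LYP-D3(BJ)/def2-SVP in the gas phase, and every other level in this case is a single point on those geometries. At the saddle point the reacting atoms form a ring of five atoms, and the arrangement is exo, with the carbonyl group s-trans to the reacting C3-C2 double bond. That leaves you two open questions. What does a change of level do to the barrier of this step? And what does each level give for the reaction energy?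

One convention comes ahead of any energy: the level is B3LYP-D3(BJ)/def2-SVP in the gas phase and the energies are given in electronic energy, unless something else is named; a barrier is counted from the separated molecules.

Take the shifts one level at a time, beginning with a level that has another basis set. In electronic energy in the gas phase, the change from B3LYP-D3(BJ)/def2-SVP to B3LYP/6-31G(d)//B3LYP-D3(BJ)/def2-SVP raises the barrier, counted from the separated molecules, by 9.6 kcal/mol (this shift includes the effect of dropping the dispersion correction). Now keep the basis set of the geometry's own level and take another functional. In electronic energy in the gas phase, the change from B3LYP-D3(BJ)/def2-SVP to ωB97X-D/def2-SVP//B3LYP-D3(BJ)/def2-SVP raises the barrier, counted from the separated molecules, by 5.5 kcal/mol. The last level has a different functional again, and a different basis set as well. In electronic energy in the gas phase, the change from B3LYP-D3(BJ)/def2-SVP to ωB97M-V/def2-TZVP//B3LYP-D3(BJ)/def2-SVP raises the barrier, counted from the separated molecules, by 11.5 kcal/mol.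

What, then, are the barriers themselves? Your starting point is a 4.2 kcal/mol barrier in electronic energy above the separated molecules at B3LYP-D3(BJ)/def2-SVP in the gas phase. Next stands a 13.8 kcal/mol barrier in electronic energy above the separated molecules at B3LYP/6-31G(d)//B3LYP-D3(BJ)/def2-SVP in the gas phase. Then comes a 9.7 kcal/mol barrier in electronic energy above the separated molecules at ωB97X-D/def2-SVP//B3LYP-D3(BJ)/def2-SVP in the gas phase. The last single point gives a 15.7 kcal/mol barrier in electronic energy above the separated molecules at ωB97M-V/def2-TZVP//B3LYP-D3(BJ)/def2-SVP in the gas phase.

And the other end of the step, the product? Here you begin with a reaction energy of -42.4 kcal/mol in electronic energy between the separate, relaxed molecules of the two sides at B3LYP-D3(BJ)/def2-SVP in the gas phase. Next stands a reaction energy of -33.4 kcal/mol in electronic energy between the separate, relaxed molecules of the two sides at B3LYP/6-31G(d)//B3LYP-D3(BJ)/def2-SVP in the gas phase. Then comes a reaction energy of -47.8 kcal/mol in electronic energy between the separate, relaxed molecules of the two sides at ωB97X-D/def2-SVP//B3LYP-D3(BJ)/def2-SVP in the gas phase. The last single point gives a reaction energy of -34.1 kcal/mol in electronic energy between the separate, relaxed molecules of the two sides at ωB97M-V/def2-TZVP//B3LYP-D3(BJ)/def2-SVP in the gas phase.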